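What happens at the reacting atoms of this diazo ketone, and how high is the barrier of the step? In `N#CCC[CH2:4][C:8](=O)[CH:3]=[N+:2]=[N-:7]>>N#CCC[CH2:4][CH:3]=[C:8]=O.[N:2]#[N:7]`, the carbonyl carbon C8 stands between the methylene carbon C4 and the diazo carbon C3. As drawn, from left to right, this step is a Wolff rearrangement.

C3 bears one hydrogen besides its bonds to C8 and to the nitrogen N2. N2 carries the formal positive charge of the diazo group, and N7, at the end of that group, carries the formal negative charge. C4 bears two hydrogens and is the end of a chain of three methylene groups: two other methylene groups link it to the cyano group, which stands outside the bonds that change and keeps its triple bond on both sides of the arrow. C8 bears the oxygen, drawn with a double bond on both sides of the arrow.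

Two bonds break. C3-N2 breaks, which parts the two nitrogen atoms from the carbon skeleton, and C4-C8 breaks, which parts the methylene chain from the carbonyl carbon. One bond forms: C4-C3, a new carbon-carbon single bond. C8-C3 rises to a double bond, and N2-N7 rises to a triple bond. What is new on the right of the arrow is a ketene, with the chain and one hydrogen on C3, and a separate molecule of dinitrogen built from N2 and N7.

Electronic energies in the gas phase, barriers from the reactant at its lowest located minimum; both levels on geometries from B3LYP-D3(BJ)/def2-SVP. This step's barrier is 45.8 kcal/mol at B3LYP/def2-SVP and 46.5 kcal/mol at B3LYP-D3(BJ)/def2-SVP: it moves by +0.7 kcal/mol. That move has a median of 0.0 kcal/mol in its class (97 steps computed alike) and runs from -0.7 kcal/mol to +0.8 kcal/mol in eight of ten: this step lies inside that span. A small median move, 0.0 kcal/mol: on a next step of this class computed alike allow for 0.8 kcal/mol around the barrier at B3LYP/def2-SVP with the median added: so near the sum came to the barrier at B3LYP-D3(BJ)/def2-SVP in eight of ten or more of these steps. Tried on this step: 45.8 kcal/mol expected, 46.5 kcal/mol found at B3LYP-D3(BJ)/def2-SVP: off by 0.7 kcal/mol, inside the allowance. This step's barrier is better taken from ωB97M-V/def2-TZVP, which on the same geometries gives 36.4 kcal/mol.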